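Notes, starting with what sits at the reacting atoms in `c1ccc(O[C:1]([CH:6]=[C:10]=[O:9])=[O:3])cc1.[CH:7]#[CH:5]>>c1ccc(O[c:1]2[cH:6][c:10](=[O:9])[cH:5][cH:7][o:3]2)cc1`. C1 carries a phenoxy group, a double bond to O3 and a single bond to C6. C6 holds one hydrogen and stands next to C10, the middle atom of the cumulated unit C6, C10, O9, and C10 itself has no hydrogen. The partner `[CH:7]#[CH:5]` is the bare alkyne: C7 and C5 hold one hydrogen each, with a triple bond between them and no substituent on either end.

As drawn, from left to right, this step is a [4+2] cycloaddition of an alpha-oxoketene with an alkyne to a 4H-pyran-4-one.

Read along the chain O3, C1, C6, C10 in the oxoketene. These four atoms take up the alkyne, and C7 and C5 supply the other two ring atoms. Two bonds form: O3-C7 joins the carbonyl oxygen on C1 to one alkyne carbon, and C10-C5 joins the ketene carbon to the other. Nothing breaks outright. Inside the chain the bonding is redrawn: O3-C1 drops to a single bond, C1-C6 rises to a double bond, and C6-C10 drops to a single bond. C7-C5 is a triple bond in the alkyne and a double bond in the product. The phenoxy group stays on C1 throughout, and its phenyl ring is drawn the same on both sides.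

What is new in `O=c1ccoc(Oc2ccccc2)c1` is a six-membered ring of one oxygen and five carbons. The phenoxy group sits on the ring carbon next to the ring oxygen, the carbonyl stands opposite that oxygen, and three ring carbons bear one hydrogen each.

In this class two molecules meet at the saddle point; level, geometries and harmonic frequencies: B3LYP-D3(BJ)/def2-SVP; ideal gases, 298.15 K, 1 atm each; barriers count from the separated molecules.

A Gibbs free energy of activation adds to the electronic barrier the changes in zero-point energy, thermal enthalpy and, times minus the temperature, entropy.

16.9 kcal/mol in electronic energy, 28.2 kcal/mol in free energy: a correction of +11.3 kcal/mol.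

By itself the entropy term is +11.1 kcal/mol: two molecules that moved freely are one unit at the saddle point, and that motion is now vibration.

In the 239 reactions counted for this class the median correction is +12.7 kcal/mol, four in five from +11.4 kcal/mol to +13.9 kcal/mol; here it lies under that range.

Among these reactions a correction of +12.7 kcal/mol brought the electronic barrier to the one in free energy, within a margin of 1.3 kcal/mol, in at least four cases in five.

16.9 kcal/mol plus 12.7 kcal/mol makes 29.6 kcal/mol; computed: 28.2 kcal/mol; the gap, 1.4 kcal/mol, lies outside the margin. With the geometries unchanged, a better level, ωB97M-V/def2-TZVP, gives this step an electronic barrier of 24.7 kcal/mol.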